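Student: How high is the barrier of this step, and how far does the number depend on the level of theory?

Tutor: Let us begin with the drawing and leave the numbers for later: `C=C/[C:1](c1ccc(C#N)cc1)=[CH:6]\[CH:3]=[CH:7]/[CH3:8]>>C=C[C@@H:1](c1ccc(C#N)cc1)/[CH:6]=[CH:3]\[CH:7]=[CH2:8]`. On the left side, C1 carries two groups, a vinyl group and a phenyl ring with a cyano group at the position opposite its link to C1. C1 is double-bonded to C6, C6 is joined to C3, C3 is double-bonded to C7, and C7 is joined to C8, a methyl carbon that holds H8. So a chain of five carbons runs from C8 to C1, with H8 at one end and the carbon with the two groups at the other. On the right side the former H8 stands on C1, beside the vinyl group and the ring, and C8 is a methylene end. Reading the two sides against each other, H8-C1 forms and H8-C8 breaks. C6-C1 drops to a single bond and C3-C6 rises to a double bond. C7-C3 drops to a single bond and C8-C7 rises to a double bond. As drawn, from left to right, this step is a [1,5]-sigmatropic hydrogen shift.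

The saddle point of this step and the minima on both sides were optimised at B3LYP-D3(BJ)/def2-SVP in the gas phase. Every other level below is a single point on those structures. That leaves several open questions. How high is the saddle point above the reactant at the level of the optimisation? Where does the product side lie? What does the dispersion term contribute? And what do the other levels give for the same two quantities?

Now for the energies: energies are given in electronic energy at B3LYP-D3(BJ)/def2-SVP in the gas phase, unless something else is named, and a barrier is counted from the reactant at its lowest located minimum. The step has a barrier in electronic energy above the reactant at its lowest located minimum at B3LYP-D3(BJ)/def2-SVP in the gas phase that comes to 40.8 kcal/mol. With it comes a reaction energy in electronic energy between the separate, relaxed molecules of the two sides at B3LYP-D3(BJ)/def2-SVP in the gas phase that comes to 10.8 kcal/mol.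

Now strip the dispersion term from the level and leave the basis set unchanged. That gives a barrier in electronic energy above the reactant at its lowest located minimum at B3LYP/def2-SVP//B3LYP-D3(BJ)/def2-SVP in the gas phase that comes to 43.6 kcal/mol. The two sides then stand apart by a reaction energy in electronic energy between the separate, relaxed molecules of the two sides at B3LYP/def2-SVP//B3LYP-D3(BJ)/def2-SVP in the gas phase that comes to 11.1 kcal/mol. At B3LYP-D3(BJ)/def2-SVP, in electronic energy, the D3(BJ) dispersion term lowers the barrier, counted from the reactant at its lowest located minimum, by 2.8 kcal/mol.

Next comes a different functional with a different basis set. On the structures from before, the calculation arrives at a barrier in electronic energy above the reactant at its lowest located minimum at M06-2X/6-311+G(d,p)//B3LYP-D3(BJ)/def2-SVP in the gas phase that comes to 42.2 kcal/mol. Beside it stands a reaction energy in electronic energy between the separate, relaxed molecules of the two sides at M06-2X/6-311+G(d,p)//B3LYP-D3(BJ)/def2-SVP in the gas phase that comes to 8.0 kcal/mol. Going from B3LYP-D3(BJ)/def2-SVP to M06-2X/6-311+G(d,p)//B3LYP-D3(BJ)/def2-SVP, in electronic energy in the gas phase, raises the barrier, counted from the reactant at its lowest located minimum, by 1.4 kcal/mol.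

Stay with that basis set and change the functional. This single point yields a barrier in electronic energy above the reactant at its lowest located minimum at ωB97X-D/6-311+G(d,p)//B3LYP-D3(BJ)/def2-SVP in the gas phase that comes to 42.2 kcal/mol. Beside it stands a reaction energy in electronic energy between the separate, relaxed molecules of the two sides at ωB97X-D/6-311+G(d,p)//B3LYP-D3(BJ)/def2-SVP in the gas phase that comes to 7.7 kcal/mol. Going from B3LYP-D3(BJ)/def2-SVP to ωB97X-D/6-311+G(d,p)//B3LYP-D3(BJ)/def2-SVP, in electronic energy in the gas phase, raises the barrier, counted from the reactant at its lowest located minimum, by 1.4 kcal/mol.

Finally, keep that functional and exchange the basis set. Here the step has a barrier in electronic energy above the reactant at its lowest located minimum at ωB97X-D/def2-TZVP//B3LYP-D3(BJ)/def2-SVP in the gas phase that comes to 42.8 kcal/mol. Beside it stands a reaction energy in electronic energy between the separate, relaxed molecules of the two sides at ωB97X-D/def2-TZVP//B3LYP-D3(BJ)/def2-SVP in the gas phase that comes to 8.0 kcal/mol. Going from B3LYP-D3(BJ)/def2-SVP to ωB97X-D/def2-TZVP//B3LYP-D3(BJ)/def2-SVP, in electronic energy in the gas phase, raises the barrier, counted from the reactant at its lowest located minimum, by 2.0 kcal/mol.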